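`Fc1ccc([CH2:7]/[CH:5]=[CH:4]\[CH:6]=[CH:1]/[CH:3]=[CH2:9])cc1>>Fc1ccc(/[CH:7]=[CH:5]/[CH:4]=[CH:6]\[CH:1]=[CH:3]/[CH3:9])cc1`

`COC(OC)[CH2:7]/[CH:5]=[CH:4]\[CH:6]=[CH:1]/[CH:3]=[CH2:9]>>COC(OC)/[CH:7]=[CH:5]/[CH:4]=[CH:6]\[CH:1]=[CH:3]/[CH3:9]`

The two reactions drawn here belong to one class: read from left to right, each is a [1,7]-sigmatropic hydrogen shift.

One group is all that changes between the two drawings: C7 carries a 4-fluorophenyl ring in the 4-fluorophenyl member and a dimethoxymethyl group, a carbon bearing two methoxy groups, in the dimethoxymethyl member. The rest of each molecule is an open chain of seven carbons, running C7, C5, C4, C6, C1, C3, C9, with double bonds at C5-C4, C6-C1 and C3-C9. C7 is the saturated end of that chain and holds H7 as well as a second hydrogen; C9 is a terminal methylene. In both members the H7-C7 bond breaks and the H7-C9 bond forms, so the hydrogen passes from one end of the chain to the other. The double bonds of the chain change places: C7-C5, C4-C6 and C1-C3 each rises to a double bond, while C5-C4, C6-C1 and C3-C9 each drops to a single bond. The changed group sits directly on C7, an atom that loses a bond to hydrogen. Each product is again a triene, now with the group on the double-bonded carbon C7 at one end and a methyl group, built on C9, at the other.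

Each structure is the one optimised in the gas phase, with the solvent model added by a single-point calculation; the zero of both barriers is the reactant at its lowest located minimum; at 1.0 kcal/mol or less a gap counts as too close to call; all barriers here are electronic energies from one level, B3LYP-D3(BJ)/def2-SVP.

The barriers in the gas phase are 18.2 kcal/mol for the 4-fluorophenyl member and 20.3 kcal/mol for the dimethoxymethyl member; between the two lies a gap of 2.1 kcal/mol, the 4-fluorophenyl member being the lower.

In a conductor-like polarizable continuum model of toluene one finds a barrier of 18.6 kcal/mol for the 4-fluorophenyl member and of 20.7 kcal/mol for the dimethoxymethyl member; the 4-fluorophenyl member's is the lower by 2.1 kcal/mol.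

Between the gas phase and the conductor-like model of toluene the two barriers move by +0.4 kcal/mol (the 4-fluorophenyl member) and +0.4 kcal/mol (the dimethoxymethyl member); the gap, the dimethoxymethyl member's barrier less the 4-fluorophenyl member's, stays at +2.1 kcal/mol: unchanged to the tenth.

Taking the counted pairs of the class together, 164 pairs of 66 reactions, the median size of a barrier's move is 0.3 kcal/mol, that of a gap's move 0.1 kcal/mol; 0.3 kcal/mol or less is the move of eight gaps in ten; where the gap is called in the gas phase, in 102 pairs, the order holds in the conductor-like model of toluene in 98, turns in none and is too close to call in 4; this pair is among those counted.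

When a further pair of the class is taken up, the gap in the conductor-like model of toluene is estimated as the gap in the gas phase, plus or minus 0.3 kcal/mol in eight cases of ten; the barriers themselves move at least twice as far: 0.3 kcal/mol in the median against 0.1 kcal/mol; how true the continuum model is lies outside these numbers.

With 0.0 kcal/mol, the move of this pair's gap lies within the allowance of 0.3 kcal/mol; the order of the two holds, with the 4-fluorophenyl member the lower in the gas phase as in the conductor-like model of toluene.

How often such an estimate holds was counted on some computed cases of the class; for further cases it may hold less often.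

On the same geometries the more reliable ωB97M-V/def2-TZVP gives gas-phase barriers of 25.2 kcal/mol for the 4-fluorophenyl member and 26.8 kcal/mol for the dimethoxymethyl member.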